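In `CCC[C:1]1=[CH:6][C@H:5]([B:3]2OCCO2)[CH:8]=[CH:4]1>>CCC[C:1]1=[CH:4][C@@H:8]([B:3]2OCCO2)[CH:5]=[CH:6]1`, the bond B3-C8 has to be made and the bond B3-C5 has to be broken. Read the two sides atom by atom. The central ring has five carbons, and C1 carries the propyl chain. B3 belongs to a second five-membered ring, closed by two oxygens and a two-carbon bridge. On the left, B3 stands on C5; on the right, it stands on C8. C5 and C8 are neighbours in the ring, so the boron group passes to the next ring carbon. The double bonds have to change places as well. C5-C6 rises to a double bond, and so does C4-C1, while C8-C4 drops to a single bond and C1-C6 does the same. As drawn, from left to right, this step is a [1,5]-sigmatropic shift of a boryl group around a cyclopentadiene ring. The two sides of this step are mirror images of one molecule, which a drawing without stereo marks does not show: the step is degenerate.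

Two questions stay open. How high is the saddle point between these two structures? And how far does that number differ from one level to another? The saddle point and the minima on both sides were optimised at B3LYP-D3(BJ)/def2-SVP, and each further level here is a single point on those structures. For what comes next, here the level is B3LYP-D3(BJ)/def2-SVP in the gas phase, energies are told in electronic energy and a barrier is measured from the reactant at its lowest located minimum, save where something else is named.

Taking the optimised structures as they stand, the calculation gives a barrier of 13.2 kcal/mol above the reactant at its lowest located minimum, in electronic energy at B3LYP-D3(BJ)/def2-SVP in the gas phase. Keeping to that functional, one single point returns a barrier of 14.8 kcal/mol above the reactant at its lowest located minimum, in electronic energy at B3LYP-D3(BJ)/def2-TZVP//B3LYP-D3(BJ)/def2-SVP in the gas phase. A second single point returns a barrier of 14.5 kcal/mol above the reactant at its lowest located minimum, in electronic energy at B3LYP/6-31G(d)//B3LYP-D3(BJ)/def2-SVP in the gas phase. Changing the functional brings a barrier of 11.3 kcal/mol above the reactant at its lowest located minimum, in electronic energy at PBE0-D3(BJ)/def2-TZVP//B3LYP-D3(BJ)/def2-SVP in the gas phase. One more functional enters with a barrier of 12.6 kcal/mol above the reactant at its lowest located minimum, in electronic energy at ωB97X-D/def2-SVP//B3LYP-D3(BJ)/def2-SVP in the gas phase. That same functional with its other basis set comes to a barrier of 14.3 kcal/mol above the reactant at its lowest located minimum, in electronic energy at ωB97X-D/6-311+G(d,p)//B3LYP-D3(BJ)/def2-SVP in the gas phase.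

What lies between the two ends of the path? The starting value is a reaction energy of 1.1 kcal/mol between the reactant and the product, each at its lowest located minimum, in electronic energy at B3LYP-D3(BJ)/def2-SVP in the gas phase. The first single point has a reaction energy of 1.2 kcal/mol between the reactant and the product, each at its lowest located minimum, in electronic energy at B3LYP-D3(BJ)/def2-TZVP//B3LYP-D3(BJ)/def2-SVP in the gas phase, and the second has a reaction energy of 1.4 kcal/mol between the reactant and the product, each at its lowest located minimum, in electronic energy at B3LYP/6-31G(d)//B3LYP-D3(BJ)/def2-SVP in the gas phase. The next functional brings a reaction energy of 1.1 kcal/mol between the reactant and the product, each at its lowest located minimum, in electronic energy at PBE0-D3(BJ)/def2-TZVP//B3LYP-D3(BJ)/def2-SVP in the gas phase. The remaining two single points carry a reaction energy of 1.1 kcal/mol between the reactant and the product, each at its lowest located minimum, in electronic energy at ωB97X-D/def2-SVP//B3LYP-D3(BJ)/def2-SVP in the gas phase and a reaction energy of 1.2 kcal/mol between the reactant and the product, each at its lowest located minimum, in electronic energy at ωB97X-D/6-311+G(d,p)//B3LYP-D3(BJ)/def2-SVP in the gas phase.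

How far does each barrier stand from the one at the geometry's own level? Take the single points in the same order once more. To begin, with B3LYP-D3(BJ)/def2-SVP as the reference, B3LYP-D3(BJ)/def2-TZVP//B3LYP-D3(BJ)/def2-SVP gives a barrier, counted from the reactant at its lowest located minimum, that is 1.6 kcal/mol higher, in electronic energy in the gas phase. Next, with B3LYP-D3(BJ)/def2-SVP as the reference, B3LYP/6-31G(d)//B3LYP-D3(BJ)/def2-SVP gives a barrier, counted from the reactant at its lowest located minimum, that is 1.3 kcal/mol higher, in electronic energy in the gas phase. Turning to the next functional, with B3LYP-D3(BJ)/def2-SVP as the reference, PBE0-D3(BJ)/def2-TZVP//B3LYP-D3(BJ)/def2-SVP gives a barrier, counted from the reactant at its lowest located minimum, that is 1.9 kcal/mol lower, in electronic energy in the gas phase. For the remaining pair, with B3LYP-D3(BJ)/def2-SVP as the reference, ωB97X-D/def2-SVP//B3LYP-D3(BJ)/def2-SVP moves the barrier, counted from the reactant at its lowest located minimum, by no more than 0.6 kcal/mol, in electronic energy in the gas phase: the two values count as about the same. Finally, with B3LYP-D3(BJ)/def2-SVP as the reference, ωB97X-D/6-311+G(d,p)//B3LYP-D3(BJ)/def2-SVP gives a barrier, counted from the reactant at its lowest located minimum, that is 1.1 kcal/mol higher, in electronic energy in the gas phase.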